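`C[C:2](=[CH:3]/O)/[C:4](C)=[N:9]/N`

A: The bonds come before anything else. C3-N9 forms, and it is the only new bond of the step. Nothing breaks outright.
B: Show me the open chain.
A: It is `C[C:2](=[CH:3]/O)/[C:4](C)=[N:9]/N`. C3 bears the hydroxyl group and is double-bonded to C2. C2 bears a methyl group and is joined to C4. C4 bears the other methyl group and is double-bonded to N9, which bears the amino group.
B: So C3 and N9 are the two ends of a chain of four atoms. What becomes of the three bonds between them?
A: C2-C3 drops to a single bond. C4-C2 rises to a double bond. C4-N9 drops to a single bond. The product is `C[C:2]1=[C:4](C)[N:9](N)[C@H:3]1O`.
B: And the saddle point?
A: There the reacting atoms C2, C3, C4 and N9 form a ring of four atoms.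
B: Then I have two questions. How high is the climb to that ring? How much does the number move when the level of theory is changed?
A: The convention has to be said beforehand: the level is B3LYP-D3(BJ)/def2-SVP in the gas phase and the energies are given in electronic energy, unless something else is named; a barrier is counted from the minimum at the reactant end of the path.
B: Were the structures optimised again at each of the other levels?
A: They were optimised once, and the other levels are single points on those structures. For the climb the calculation gives a 52.6 kcal/mol barrier in electronic energy above the minimum at the reactant end of the path at B3LYP-D3(BJ)/def2-SVP in the gas phase.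
B: What does the same functional give when its dispersion term is left out?
A: The calculation then gives a 52.4 kcal/mol barrier in electronic energy above the minimum at the reactant end of the path at B3LYP/def2-SVP//B3LYP-D3(BJ)/def2-SVP in the gas phase.
B: And the other functional, with its own basis set?
A: It yields a 52.7 kcal/mol barrier in electronic energy above the minimum at the reactant end of the path at M06-2X/def2-TZVP//B3LYP-D3(BJ)/def2-SVP in the gas phase.
B: The ring has to be paid for as well. What lies between the two minima?
A: At the geometry's own level the calculation gives a reaction energy of 29.7 kcal/mol in electronic energy between the minima at the two ends of the path at B3LYP-D3(BJ)/def2-SVP in the gas phase.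
B: Same order of levels again?
A: Yes, next comes a reaction energy of 28.7 kcal/mol in electronic energy between the minima at the two ends of the path at B3LYP/def2-SVP//B3LYP-D3(BJ)/def2-SVP in the gas phase.
B: And the third level?
A: There the calculation gives a reaction energy of 24.4 kcal/mol in electronic energy between the minima at the two ends of the path at M06-2X/def2-TZVP//B3LYP-D3(BJ)/def2-SVP in the gas phase.
B: Now back to the barrier, each level set against the geometry's own.
A: As the calculation has it, going from B3LYP-D3(BJ)/def2-SVP to B3LYP/def2-SVP//B3LYP-D3(BJ)/def2-SVP, in electronic energy in the gas phase, moves the barrier, counted from the minimum at the reactant end of the path, by 0.3 kcal/mol, which counts as about the same.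
B: And the remaining one?
A: By the same reckoning, going from B3LYP-D3(BJ)/def2-SVP to M06-2X/def2-TZVP//B3LYP-D3(BJ)/def2-SVP, in electronic energy in the gas phase, moves the barrier, counted from the minimum at the reactant end of the path, by 0.1 kcal/mol, which counts as about the same.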